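In the reaction as drawn, `C[C@:6]12[C@@H](C(F)(F)F)[C@H]([N+](=O)[O-])[C@H:5]([N:8]=[N:1]1)[N:4]=[N:7]2>>C[C:6]1=[N:1][N:8]=[CH:5][C@@H]([N+](=O)[O-])[C@@H]1C(F)(F)F.[N:4]#[N:7]`, C6 carries a methyl group and C5 a hydrogen, and each of these two carbons is bonded to two nitrogens. The carbon next to C6 bears a trifluoromethyl group and a hydrogen. The carbon next to C5 bears a nitro group and a hydrogen, and these two substituted carbons are bonded to each other. In the nitro group, the nitrogen has a formal positive charge and one oxygen a formal negative charge.

As drawn, from left to right, this step is a retro-Diels-Alder loss of dinitrogen from the bicyclic adduct of an azine and an alkene.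

What is the molecule on the left? In `C[C@:6]12[N:1]=[N:8][C@H:5]([N:4]=[N:7]1)[C@@H]([N+](=O)[O-])[C@@H]2C(F)(F)F`, C5 and C6 are the bridgeheads, joined by three bridges of two atoms each: N1 with N8, N4 with N7, and the pair of substituted carbons. N8-N1 and N7-N4 are drawn as double bonds.

What stands on the right? The product side holds two molecules. The first, `CC1=NN=C[C@@H]([N+](=O)[O-])[C@@H]1C(F)(F)F`, has one six-membered ring, made of four carbons and two nitrogens. The second, `[N:4]#[N:7]`, is dinitrogen, and its atoms are N4 and N7.

Which bonds are gone, and which are new? C6-N7 breaks and N4-C5 breaks. No new pair of atoms is bonded on the product side.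

Which bonds change their order? C6-N1 rises to a double bond, and C5-N8 rises to a double bond. N8-N1 drops to a single bond. N7-N4 rises to a triple bond.

Electronic energies in the gas phase are used throughout; by reaction energy is meant the difference between the separate, relaxed molecules of the two sides; one set of geometries, optimised at B3LYP-D3(BJ)/def2-SVP, serves both levels.

From B3LYP-D3(BJ)/def2-SVP to ωB97M-V/def2-TZVP this step's reaction energy goes from -35.0 kcal/mol to -37.0 kcal/mol; the shift is -2.0 kcal/mol.

In this class, with 538 steps counted, the same change of level shifts the reaction energy by -3.1 kcal/mol in the median, by -3.6 kcal/mol to -2.4 kcal/mol in eight of ten; this step is among those counted and lies over that span.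

For a further step in this class, its reaction energy at B3LYP-D3(BJ)/def2-SVP less 3.1 kcal/mol stands for the one at ωB97M-V/def2-TZVP; 0.7 kcal/mol is the margin, that span's farthest reach from its median; that margin is on the change of level alone.

Worked on this step, -35.0 kcal/mol less 3.1 kcal/mol makes -38.1 kcal/mol; the calculation at ωB97M-V/def2-TZVP has -37.0 kcal/mol; the difference, 1.1 kcal/mol, is outside the margin.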